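`c1ccc([CH:8]=[N+:4]=[N-:2])cc1.FC(F)C[C:7]#[CH:3]`

Five atoms form the ring in which the bonds change: C8, N4 and N2 from one molecule, C3 and C7 from the other. A sceptic checks who is joined to whom. The reaction as drawn is `c1ccc([CH:8]=[N+:4]=[N-:2])cc1.FC(F)C[C:7]#[CH:3]>>FC(F)C[C:7]1=[CH:3][C@H:8](c2ccccc2)[N:4]=[N:2]1`. In `c1ccc([CH:8]=[N+:4]=[N-:2])cc1` a chain of three atoms runs from C8 through N4 to N2. C8 carries a phenyl ring and one hydrogen, N4 bears a formal positive charge, and N2 bears a formal negative charge. In `FC(F)C[C:7]#[CH:3]` the triple bond joins C3 to C7. C3 is the terminal carbon and carries one hydrogen, while C7 carries a methylene group, and that methylene group is capped by a carbon with two fluorines. As drawn, from left to right, this step is a 1,3-dipolar cycloaddition of a diazo compound to an alkyne.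

Now read the drawing of the product, `FC(F)C[C:7]1=[CH:3][C@H:8](c2ccccc2)[N:4]=[N:2]1`, atom by atom. Two bonds form, C8-C3 and N2-C7, and they close the ring through the chain of the one molecule and the triple bond of the other. C8-N4 drops to a single bond. C3 and C7 are joined by a double bond in the ring, and N2 and N4 are joined by a double bond as well. C8 is a stereocentre in the product, bearing the phenyl ring, a hydrogen, C3 and N4. C7 keeps its side chain, and C3 keeps its hydrogen.

Energies and bond orders need a stated footing. The setting, unless another is named: electronic energy, B3LYP-D3(BJ)/def2-SVP, the gas phase, with a barrier measured from the complex of the two partners. By bond order is meant the Wiberg bond order in the IAO basis, by charge the IAO charge.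

Next, the path itself. The path runs in one stage. Where does the transition state lie? The transition state is reached at 31% of the stretch of the path in which the bonds change. How high does it stand? The calculation gives a barrier that comes to 18.8 kcal/mol above the complex of the two partners, in electronic energy at B3LYP-D3(BJ)/def2-SVP in the gas phase. Beside it stands a barrier that comes to 20.4 kcal/mol above the complex of the two partners, in electronic energy at ωB97M-V/def2-TZVP//B3LYP-D3(BJ)/def2-SVP in the gas phase.

The forming bonds C8-C3 and N2-C7 deserve the same distrust. How far have they come in bond order at the transition state? At the transition state the two forming bonds stand, on average, at 27% of their change in bond order; under 40% counts as early and over 60% as late, so it is early; the per cent of the stretch measures something else, the place on the way.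

Now to the atoms themselves: C8 and C3, N2 and C7. How long are the two new bonds at a point on the way, and what bond order do they carry? Once 52% of the stretch of the path in which the bonds change lies behind, the electronic energy at B3LYP-D3(BJ)/def2-SVP in the gas phase has come to 10.7 kcal/mol above the complex of the two partners; C8-C3 measures 1.95 Å (bond order 0.65), N2-C7 measures 2.14 Å (0.51).

Look again at C8 and C3, then at N2 and C7. What do the same two bonds show further on? Once 96% of that stretch lies behind, the energy has come to -34.3 kcal/mol; C8-C3 measures 1.54 Å (bond order 0.98), N2-C7 measures 1.60 Å (0.95).

The path goes on beyond the point at 96% of that stretch: the energy there is still 9.7 kcal/mol above the minimum at the product end of the path. The calculation finds a -44.0 kcal/mol reaction energy between the minima at the two ends of the path, in electronic energy at B3LYP-D3(BJ)/def2-SVP in the gas phase.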